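`C1CO[B:8]([CH2:3][CH:6]=[CH2:4])O1.C1CC1[CH:1]=[O:7]`

Note to self, allyl transfer to an aldehyde. The ring of reacting atoms at the saddle point has six members, B8, C3, C6, C4, C1 and O7, in the shape of a boat, and it belongs to this reaction: `C1CO[B:8]([CH2:3][CH:6]=[CH2:4])O1.C1CC1[CH:1]=[O:7]>>C1CO[B:8]([O:7][C@@H:1](C2CC2)[CH2:4][CH:6]=[CH2:3])O1`.

Now the partners, one at a time. The boron partner is `[CH2:4]=[CH:6][CH2:3][B:8]1OCCO1`. B8 carries two oxygens of a five-membered ring, closed by two methylene carbons, and its third substituent is an allyl group attached through C3. C3 is a methylene carbon, C6 is its neighbour, and C4 is the methylene end of the double bond that C6 and C4 share. The other partner is `[O:7]=[CH:1]C1CC1`, an aldehyde: C1 carries a hydrogen, a cyclopropyl group and the double bond to O7. Each partner brings one double bond, and one single bond holds the allyl group on boron.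

Then the product, `[CH2:3]=[CH:6][CH2:4][C@@H:1]([O:7][B:8]1OCCO1)C1CC1`. Read it from the boron: B8 stays in its five-membered ring and now has a third oxygen, O7. O7 is bound to C1, and C1 bears the cyclopropyl group, a hydrogen and C4. C1 has four different groups on it, so it is a stereocentre in the drawn product. Next along the chain is C6, then C3, and the double bond now stands between those two. The allyl group has been turned round: C3, bound to boron in the starting material, is the terminal alkene carbon of the product, and C4, the terminal alkene carbon of the starting material, is the one bound to C1.

Bond by bond: C4-C1 forms, and B8-O7 forms. C3-B8 breaks. C6-C3 rises to a double bond, C4-C6 drops to a single bond, and O7-C1 drops to a single bond. Two bonds form, one breaks, and the remaining three change order, all in the same step. The two ring oxygens stay on boron, and the three-membered ring stays on C1, intact. The product holds every atom of both partners.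

No structure was relaxed in a solvent: each number there rests on single points at the gas-phase geometries and is set against the gas phase; energies are electronic, at B3LYP-D3(BJ)/def2-SVP, the barrier counted from the complex of the two partners; 0.5 kcal/mol or less counts as about the same. The calculation gives a barrier of 18.7 kcal/mol in the gas phase. Acetonitrile lowers the barrier by 1.3 kcal/mol in the conductor-like model and lowers it by 1.2 kcal/mol in SMD. Toluene lowers the barrier by 0.7 kcal/mol in the conductor-like model and lowers it by 0.7 kcal/mol in SMD. In the conductor-like model the barrier comes out 0.6 kcal/mol lower in acetonitrile than in toluene. The charges are IAO charges. The labelled atoms are the boron B8, the aldehyde's oxygen O7 and carbon C1, and the allyl carbons C3, C6 and C4, and at them C4-C1 and B8-O7 form, C3-B8 breaks, C6-C3 rises to a double bond, and C4-C6 and O7-C1 drop to single bonds. At the transition state the labelled atoms bear 0.25 e less charge, signs aside, than at the reactant end of the path. Of every 100 of the 7,221 steps computed alike whose labelled atoms bear over 0.10 e less charge, signs aside, at the transition state, acetonitrile in the conductor-like model lowers the barrier in 31, leaves it about the same in 37 and raises it in 32: this step is one of the 31 with the lower barrier; in SMD acetonitrile lowers this step's barrier.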